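The methoxymethyl member: `C=C/[CH:4]=[CH:7]\[CH:8]=[CH:3]/[CH2:9]COC>>C=C[CH2:4]/[CH:7]=[CH:8]\[CH:3]=[CH:9]\COC`. The 3-furyl member: `C=C/[CH:4]=[CH:7]\[CH:8]=[CH:3]/[CH2:9]c1ccoc1>>C=C[CH2:4]/[CH:7]=[CH:8]\[CH:3]=[CH:9]\c1ccoc1`.

The two reactions shown share their class: either one, taken from left to right as drawn, is a [1,5]-sigmatropic hydrogen shift.

The single change between the two structures is the group on C9: a methoxymethyl group in the methoxymethyl member, a 3-furyl group in the 3-furyl member. The methoxymethyl group is joined to the chain through its methylene carbon, which bears the methoxy oxygen. The 3-furyl group is a five-membered ring with one oxygen, joined to the chain through the ring carbon at position three. On the left-hand side of each reaction stands an open-chain triene with a saturated C9 that carries H9. On the right-hand side stands an isomeric open-chain triene with a saturated C4 that carries H9 and a vinyl group. The right-hand side has H9-C4 as a new bond, and H9-C9 is lost. C9-C3 rises to a double bond, and so does C8-C7. C3-C8 drops to a single bond, and so does C7-C4. On both sides the group stands on C9, an atom whose bonds change. The five-carbon stretch C9, C3, C8, C7, C4 separates it from C4, the atom that receives H9.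

Gas phase and electronic energy are common to the four reaction energies; lower means more negative or less positive, and a lower member is named only where the two differ by more than 1.0 kcal/mol; right-hand side less left-hand side, taken between the reactant and the product, each at its lowest located minimum: that is either member's reaction energy; at neither level is a structure relaxed again: reactants and products stand as optimised at B3LYP-D3(BJ)/def2-SVP. At B3LYP-D3(BJ)/def2-SVP, 5.0 kcal/mol is computed as the reaction energy of the methoxymethyl member, 0.1 kcal/mol as that of the 3-furyl member; the two differ by 4.9 kcal/mol, with the 3-furyl member the lower. At ωB97M-V/def2-TZVP the reaction energy of the methoxymethyl member is 2.4 kcal/mol and that of the 3-furyl member -0.3 kcal/mol; the two differ by 2.7 kcal/mol, with the 3-furyl member the lower. The difference, the 3-furyl member's reaction energy less the methoxymethyl member's, is itself a reaction energy: that of a formal exchange, the 3-furyl member's reaction run forwards and the methoxymethyl member's run backwards. From B3LYP-D3(BJ)/def2-SVP to ωB97M-V/def2-TZVP, -2.6 kcal/mol is the shift of the methoxymethyl member's reaction energy and -0.4 kcal/mol that of the 3-furyl member's; that takes the difference from -4.9 kcal/mol to -2.7 kcal/mol: a change of 2.2 kcal/mol. For 243 counted pairs from 139 reactions of the class, a reaction energy shifts by 1.9 kcal/mol in the median, a difference by 0.7 kcal/mol (sizes only); eight in ten differences change by 1.9 kcal/mol at most; a lower member is named at B3LYP-D3(BJ)/def2-SVP in 143 pairs; at ωB97M-V/def2-TZVP that member stays lower in 106, gives way in none, and the call is too close in 37; this pair was itself counted for the class. Looking ahead to the next pair of this class, the difference at B3LYP-D3(BJ)/def2-SVP serves as the estimate at ωB97M-V/def2-TZVP, to within 1.9 kcal/mol eight times out of ten; of the 143 ranked pairs the ranking survives in 106; one reaction energy alone shifts by 1.9 kcal/mol in the median, at least double the 0.7 kcal/mol of a difference; what is measured is the change of level, not the error of either level. The rule, applied to this pair, misses by 2.2 kcal/mol, outside the 1.9 kcal/mol allowed; and the 3-furyl member keeps the lower reaction energy from B3LYP-D3(BJ)/def2-SVP to ωB97M-V/def2-TZVP.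

How often such an estimate holds was counted on some computed cases of the class; for further cases it may hold less often.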